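Which bonds between which labelled atoms have to be made and broken in the step `COC(=O)[N-:9]/[N+:1](C)=[N:7]/C.C[Se][CH:6]=[CH2:2]>>COC(=O)[N:9]1[N:1](C)[N:7](C)[CH2:2][C@H:6]1[Se]C`, and what stands at those atoms? The step drawn here, read from left to right, is a 1,3-dipolar cycloaddition of an azimine to an alkene. Two bonds have to be made: N7-C2, to the methylene end of the alkene, and N9-C6, to the carbon that bears selenium. None of the drawn bonds breaks; N7-N1 drops to a single bond, and C2-C6 drops to a single bond. The azimine is a chain of three nitrogens. N9 at one end carries the formal negative charge and a methoxycarbonyl group, N1 in the middle carries the formal positive charge and a methyl group, and N7 at the other end carries a methyl group and is double-bonded to N1. The alkene is methyl vinyl selenide, with a hydrogen and the methylseleno group on C6. The product is a neutral five-membered ring of N9, N1, N7, C2 and C6, in which C6 is a stereocentre with the configuration drawn. The transition state is exo, with the methylseleno group as reference. The zero of every barrier is the separated molecules; the barriers told here are electronic energies, all at B3LYP-D3(BJ)/def2-SVP; every structure stays as optimised in the gas phase; a solvent model changes the energy alone. This step's barrier is 10.0 kcal/mol in a conductor-like polarizable continuum model of acetonitrile and 8.9 kcal/mol in the SMD (solvation model based on density) continuum model of acetonitrile: a change of -1.1 kcal/mol. Taking the 224 counted steps of the class together, a median shift of -0.7 kcal/mol is found, and a span of -1.2 kcal/mol to -0.3 kcal/mol for eight of ten; this step belongs to those counted and lies within that span. As for a further step of this class, take 0.7 kcal/mol off its barrier in the conductor-like model of acetonitrile to estimate the one in the SMD model of acetonitrile; the margin on that is 0.5 kcal/mol, the farthest that the span runs from its median; that margin is on the change of model alone; the margin of this class is larger than half of its median shift (0.5 kcal/mol against 0.7 kcal/mol): in eight of ten counted steps the barrier shifts the same way, by -1.2 kcal/mol at one end and -0.3 kcal/mol at the other. On the present step 10.0 kcal/mol less 0.7 kcal/mol comes out at 9.3 kcal/mol; computed in the SMD model of acetonitrile, the barrier is 8.9 kcal/mol; the gap, 0.4 kcal/mol, lies inside the margin; the barrier in the conductor-like model of acetonitrile, left as it is, lies 1.1 kcal/mol from the value computed in the SMD model of acetonitrile. On the same geometries the more reliable ωB97M-V/def2-TZVP puts this step's gas-phase barrier 7.8 kcal/mol higher than B3LYP-D3(BJ)/def2-SVP does.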